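`CC[S@:7](=O)[O:6][CH2:9][C:8]#[C:3]c1ccc(OC)cc1`

Start with the triple bond. One of its carbons, C3, carries an aryl ring with a methoxy group on it. The other, C8, is joined to the methylene carbon C9. C9 holds the oxygen O6, and O6 is bonded to the sulfur S7, which also bears an ethyl group and a doubly bonded oxygen. The change as drawn is `CC[S@:7](=O)[O:6][CH2:9][C:8]#[C:3]c1ccc(OC)cc1>>CC[S@:7](=O)(=[O:6])[C:3](c1ccc(OC)cc1)=[C:8]=[CH2:9]`.

As drawn, from left to right, this step is a [2,3] rearrangement of a propargyl sulfinate to an allenyl sulfone.

What must change? Laying the two sides next to each other settles that. C3-S7 forms and C9-O6 breaks. C8-C9 rises to a double bond, and O6-S7 rises to a double bond as well. The triple bond C3-C8 of the reactant stands as a double bond in the product. The reacting atoms C3, C8, C9, O6 and S7 form a ring of five atoms at the transition state.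

That leaves the energy. How high is the saddle point of this step? From which starting point is the height counted, and what does the choice of level do to it?

Energies are given in electronic energy at ωB97M-V/def2-TZVP//B3LYP-D3(BJ)/def2-SVP in the gas phase, unless something else is named, and a barrier is counted from the reactant at its lowest located minimum. The step has to clear a 34.8 kcal/mol barrier in electronic energy above the reactant at its lowest located minimum at ωB97M-V/def2-TZVP//B3LYP-D3(BJ)/def2-SVP in the gas phase.

Does the figure change with the starting point? The path of this step begins at a minimum of its own, and the count can start there. The same saddle point then carries a 32.6 kcal/mol barrier in electronic energy above the minimum at the reactant end of the path at ωB97M-V/def2-TZVP//B3LYP-D3(BJ)/def2-SVP in the gas phase.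

The next question keeps the geometries as they are and asks what each level makes of them. With the saddle point and the minima on both sides kept as optimised at B3LYP-D3(BJ)/def2-SVP, the barrier in electronic energy above the reactant at its lowest located minimum in the gas phase comes to 34.0 kcal/mol at B3LYP-D3(BJ)/def2-SVP, 31.5 kcal/mol at B3LYP-D3(BJ)/6-31G(d), 35.0 kcal/mol at PBE0-D3(BJ)/def2-SVP, 34.9 kcal/mol at ωB97X-D/def2-TZVP and 34.8 kcal/mol at ωB97M-V/def2-TZVP.

Two of these levels can now be set against the level of the geometry itself, one at a time. In the first comparison, in electronic energy in the gas phase, the change from B3LYP-D3(BJ)/def2-SVP to B3LYP-D3(BJ)/6-31G(d)//B3LYP-D3(BJ)/def2-SVP lowers the barrier, counted from the reactant at its lowest located minimum, by 2.5 kcal/mol. In the second, in electronic energy in the gas phase, the change from B3LYP-D3(BJ)/def2-SVP to ωB97X-D/def2-TZVP//B3LYP-D3(BJ)/def2-SVP moves the barrier, counted from the reactant at its lowest located minimum, by 0.9 kcal/mol, which counts as about the same.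

Where does the step lead?

The path shows a reaction energy of 0.9 kcal/mol in electronic energy between the minima at the two ends of the path at B3LYP-D3(BJ)/def2-SVP in the gas phase.

The step has a reaction energy of -12.2 kcal/mol in electronic energy between the minima at the two ends of the path at ωB97M-V/def2-TZVP//B3LYP-D3(BJ)/def2-SVP in the gas phase.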